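In the reaction as drawn, `C[C:6]#[N+:1][CH2-:4].C[C:2](C(F)F)=[O:7]>>C[C:6]1=[N:1][CH2:4][O:7][C@@:2]1(C)C(F)F`, a methyl group sits on C6 and C4 is a methylene end with two hydrogens, while C2 carries a methyl group and a difluoromethyl group beside its oxygen O7.

As drawn, from left to right, this step is a 1,3-dipolar cycloaddition of a nitrile ylide to a carbonyl group.

The left side holds two molecules. In the nitrile ylide `C[C:6]#[N+:1][CH2-:4]`, N1 bears a formal positive charge and C4 a formal negative charge, and a triple bond joins N1 to C6. The other molecule, `C[C:2](C(F)F)=[O:7]`, is a ketone, with its carbonyl carbon C2 doubly bonded to O7. The right side holds one neutral molecule, `C[C:6]1=[N:1][CH2:4][O:7][C@@:2]1(C)C(F)F`, with a five-membered ring made up of C6, N1, C4, O7 and C2. Two bonds are new on this side: C6-C2 forms between the methyl-bearing carbon of the ylide and the carbonyl carbon, and C4-O7 forms between the methylene end and the carbonyl oxygen. None breaks. C2-O7 drops to a single bond, and the carbon-nitrogen triple bond of the ylide appears as a double bond in the ring. C2 has four different neighbours in the product and is drawn with a defined configuration.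

The comparison is of electronic energies in the gas phase; each reaction energy is taken between the separate, relaxed molecules of the two sides; the geometries come from B3LYP-D3(BJ)/def2-SVP and stay the same at both levels.

From B3LYP-D3(BJ)/def2-SVP to B3LYP-D3(BJ)/def2-TZVP this step's reaction energy goes from -60.3 kcal/mol to -54.0 kcal/mol: a shift of +6.3 kcal/mol.

For this class (51 counted steps), the same change of level shifts the reaction energy by +4.8 kcal/mol in the median, by +3.8 kcal/mol to +7.0 kcal/mol in eight of ten; this step is among those counted and lies inside that span.

Given a further step of the class, the estimate of the reaction energy at B3LYP-D3(BJ)/def2-TZVP is the value at B3LYP-D3(BJ)/def2-SVP plus 4.8 kcal/mol, usually to within 2.2 kcal/mol (how far the span above reaches from its median); what the margin covers is the shift's spread among the counted steps, not the error of either level.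

Worked on this step, -60.3 kcal/mol plus 4.8 kcal/mol makes -55.5 kcal/mol; the value computed at B3LYP-D3(BJ)/def2-TZVP is -54.0 kcal/mol, a gap of 1.5 kcal/mol, inside the margin.

How often such an estimate holds was counted on some computed cases of the class; for further cases it may hold less often.

B3LYP-D3(BJ)/def2-TZVP puts this step's reaction energy too high: on the same geometries ωB97M-V/def2-TZVP gives -65.6 kcal/mol.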